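What could the forecaster see? It saw the structures, the bonds that change, the level, the medium and the question. It saw no number of the calculation. I start from the same drawing: `COC(=O)[C:9]1=[CH:8]CCCC1=O.FC(F)(F)[C:2](=[O:3])[O:4][OH:5]>>COC(=O)[C@:9]12C(=O)CCC[C@H:8]1[O:5]2.FC(F)(F)[C:2]([OH:3])=[O:4]`.

As drawn, from left to right, this step is an epoxidation of an alkene by a peracid (the Prilezhaev reaction).

Partner A is `COC(=O)[C:9]1=[CH:8]CCCC1=O`, which bears C8 and C9, and partner B is `[O:3]=[C:2]([O:4][OH:5])C(F)(F)F`, which bears C2, O3, O4, O5 and H5.

I read the drawing slowly. The carbon ring of partner A has six atoms. C9 and C8 share the ring double bond. C9 bears the ester group and is joined to the ring ketone carbon. In partner B, C2 bears the trifluoromethyl group. C2 is double-bonded to O3 and single-bonded to O4. O4 is joined to O5, and O5 carries H5. Three bonds form: C9-O5, C8-O5 and H5-O3. Two bonds break: O5-H5 and O5-O4. C9-C8 drops to a single bond. C2-O3 drops to a single bond as well. O4-C2 rises to a double bond. The product on the right holds a three-membered ring with one oxygen in it. I commit to that reading and move on.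

Now I follow the forecaster. The forecaster reasoned that the ester group and the ring ketone would drain density from the double bond. It reasoned that the alkene would be a sluggish nucleophile. The forecaster argued that the trifluoromethyl group would activate the peracid and partly compensate. The forecaster expected the cost of bringing two molecules together to add to the free-energy barrier. It guessed one figure for that barrier. The forecaster thought that a deactivated alkene would push the transition state somewhat later. It reasoned that the proton transfer would lag behind the oxygen transfer. O5-H5 should stay mostly intact and slightly elongated. H5-O3 should be a close contact and not yet a covalent bond. It guessed a length for each of those two bonds. The forecaster concluded that the overall position would be central.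

Now I turn to the calculation, and energies come first. Unless something else is named, barriers are counted from the separated molecules and given in free energy (low modes after Grimme, 1 M), in the gas phase, at PBE0-D3(BJ)/def2-SVP//B3LYP-D3(BJ)/def2-SVP.

I begin with the electronic energy, where the calculation gives an 8.6 kcal/mol barrier in electronic energy above the separated molecules at B3LYP-D3(BJ)/def2-SVP in the gas phase. Next I look at what each partner pays in distortion. The electronic distortion energy of partner B at B3LYP-D3(BJ)/def2-SVP in the gas phase, 25.7 kcal/mol, is larger than that of partner A, 2.7 kcal/mol. Against it I set an electronic interaction energy of -19.9 kcal/mol between the two distorted partners at the transition state at B3LYP-D3(BJ)/def2-SVP in the gas phase.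

The climb in the calculation is a 23.5 kcal/mol barrier in free energy (low modes after Grimme, 1 M) above the separated molecules at PBE0-D3(BJ)/def2-SVP//B3LYP-D3(BJ)/def2-SVP in the gas phase. The blind forecast of 27.0 kcal/mol for the barrier in free energy (low modes after Grimme, 1 M) above the separated molecules at PBE0-D3(BJ)/def2-SVP//B3LYP-D3(BJ)/def2-SVP in the gas phase lies 3.5 kcal/mol over the calculated value. For the step as a whole I note a reaction energy that comes to -50.4 kcal/mol in free energy (low modes after Grimme, 1 M) between the separate, relaxed molecules of the two sides at PBE0-D3(BJ)/def2-SVP//B3LYP-D3(BJ)/def2-SVP in the gas phase.

Now the geometry. The transition state has a single imaginary frequency of 410i cm-1. I take the proton next. The optimised structures have an O5-H5 distance of 0.99 Å at the reactant end of the path and an O5-H5 distance of 1.01 Å at the transition state. The forecast of 1.03 Å for O5-H5 is 0.02 Å longer than the calculated value and counts as a hit.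

I go to the other oxygen. The path offers an H5-O3 distance of 1.00 Å at the product end of the path and an H5-O3 distance of 1.68 Å at the transition state. The forecast of 1.55 Å for H5-O3 is 0.13 Å shorter than the calculated value.

Now O5 and its two carbons. C9-O5 at the transition state, 2.16 Å, is longer than C8-O5, 2.01 Å. The peroxide link has an O5-O4 distance of 1.43 Å at the reactant end of the path and an O5-O4 distance of 1.83 Å at the transition state.

Next I want charges and bond orders. By bond order is meant the Wiberg bond order in the IAO basis, by charge the IAO charge, at B3LYP-D3(BJ)/def2-SVP.

Charge comes first. Partner A has given up 0.32 e of charge at the transition state. The orbitals go with that direction of flow: the gap from the HOMO of partner A to the LUMO of partner B at B3LYP-D3(BJ)/def2-SVP, 5.0 eV, is smaller than the gap from the HOMO of partner B to the LUMO of partner A at B3LYP-D3(BJ)/def2-SVP, 6.8 eV. On O4 the calculation has a charge of -0.16 e on O4 at the reactant end of the path and a charge of -0.31 e on O4 at the transition state.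

Now the bonds, one pair at a time. O5-O4 has made 47% of its change in bond order, and C8-O5 has made 35% of its change in bond order. C9-O5 has made 29% of its change in bond order, and H5-O3 has made 17% of its change in bond order. O5-H5 has made 5% of its change in bond order. The several forming and breaking bonds have made 27% of their change in bond order on average. The path has a single stage. The blind forecast that the transition state would be central does not hold: the transition state is early.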